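Take the step as drawn, and start with what sits on the reacting atoms: `C[c:1]1[n:11][n:9][cH:4][n:5][n:6]1.CS[C:7](C)=[CH2:2]>>CS[C@:7]1(C)[C@@H:4]2[N:9]=[N:11][C@@:1](C)([N:6]=[N:5]2)[CH2:2]1`. The ring on the left has six atoms, four nitrogens and two carbons. C1 carries a methyl group and C4 carries a hydrogen, and each of these carbons has two ring nitrogens as neighbours. On the alkene, C2 is a plain methylene end, while C7 carries a methyl group and a methylthio group. As drawn, from left to right, this step is a Diels-Alder reaction of an azine with an alkene.

For all that comes, note that the bond orders are of Wiberg's kind, in the IAO basis. Now read the right-hand side. Two bonds form, C1-C2 and C4-C7, and no bond is drawn as breaking. The methyl-bearing ring carbon meets the methylene end, and the hydrogen-bearing ring carbon meets the carbon with the methylthio group. C2-C7 drops to a single bond. C1-N6, C1-N11, N5-C4 and N9-C4 each drop to a single bond, and N6-N5 and N11-N9 each rise to a double bond. In the drawn product, C1 and C4 are linked three ways: through N11 and N9, through N6 and N5, and through C2 and C7.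

That leaves you with some open questions. Where on the path does the transition state lie? How high is it? Which of the two new bonds has come further there?

Before any energy, the ground rules: unless something else is named, an energy here is an electronic energy at B3LYP-D3(BJ)/def2-SVP in the gas phase, and a barrier is counted from the complex of the two partners. Begin with the two gaps between the partners, C1 to C2 and C4 to C7, at a point near the start of the stretch. 2% into the stretch of the path in which the bonds change, the electronic energy at B3LYP-D3(BJ)/def2-SVP in the gas phase stands at 7.8 kcal/mol above the complex of the two partners; C1-C2 is 2.54 Å long (bond order 0.07), C4-C7 is 2.74 Å long (0.04).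

Now go to the top of the climb and look at the same two gaps. Where is it? The transition state lies at 49% of the stretch of the path in which the bonds change. And the atoms there? 49% into the stretch of the path in which the bonds change, the electronic energy at B3LYP-D3(BJ)/def2-SVP in the gas phase stands at 20.2 kcal/mol above the complex of the two partners; C1-C2 is 1.99 Å long (bond order 0.48), C4-C7 is 2.32 Å long (0.27). How high is the climb? The path's own figure is a barrier of 20.2 kcal/mol in electronic energy above the complex of the two partners at B3LYP-D3(BJ)/def2-SVP in the gas phase. Beside it stands a barrier of 22.7 kcal/mol in electronic energy above the complex of the two partners at ωB97M-V/def2-TZVP//B3LYP-D3(BJ)/def2-SVP in the gas phase.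

Which new bond has come further at this point? C1-C2 is further along than C4-C7 at the transition state. And how do all the bond changes stand there, taken as a set? Judged by how far the bond changes have come, the transition state is central. In how many stages does the path run? The path runs in one stage. Where along the stretch does each new bond reach its midpoint? C1-C2 is half changed at 49% of the stretch of the path in which the bonds change, and C4-C7 is half changed at 67% of that stretch.

Move on now to the closing part of the stretch, and read the same two bonds again. 98% into the stretch of the path in which the bonds change, the electronic energy at B3LYP-D3(BJ)/def2-SVP in the gas phase stands at 2.5 kcal/mol below the complex of the two partners; C1-C2 is 1.59 Å long (bond order 0.91), C4-C7 is 1.74 Å long (0.82). At 98% of that stretch the path is not yet at its end: the energy there lies 6.1 kcal/mol above the minimum at the product end of the path. The calculation gives a reaction energy of -8.6 kcal/mol in electronic energy between the minima at the two ends of the path at B3LYP-D3(BJ)/def2-SVP in the gas phase. This step's reaction energy is better taken from ωB97M-V/def2-TZVP, which on the same geometries gives -14.5 kcal/mol.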